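Which bonds does the step `N#C[C:5]#[N+:4][N-:6]c1ccccc1.[CH2:3]=[O:8]>>N#C[C:5]1=[N:4][N:6](c2ccccc2)[CH2:3][O:8]1` make and break, and what margin belongs on the barrier of a further step of its class? The step drawn here, read from left to right, is a 1,3-dipolar cycloaddition of a nitrile imine to a carbonyl group.

Two bonds have to be made, C5-O8 and N6-C3, and no pair of atoms comes apart entirely. C5-N4 drops to a double bond, and O8-C3 drops to a single bond. The nitrile imine is `N#C[C:5]#[N+:4][N-:6]c1ccccc1`: its three-atom chain runs from C5 through N4 to N6, with a formal positive charge on N4 and a formal negative charge on N6. C5 carries a cyano group, and N6 carries a phenyl ring. The carbonyl partner is formaldehyde, `[CH2:3]=[O:8]`, whose C3 bears two hydrogens and is double-bonded to O8. The product `N#C[C:5]1=[N:4][N:6](c2ccccc2)[CH2:3][O:8]1` contains a new five-membered ring and has no formal charges: C5 now bears O8 as well as its cyano group, and N6 bears C3 as well as its phenyl ring.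

Harmonic frequencies, geometries and energies all come from B3LYP-D3(BJ)/def2-SVP, gas phase; both barriers are heights above the separated molecules; throughout this class two molecules meet at the saddle point. Zero-point energy is what a molecule's vibrations keep at absolute zero; a barrier takes in its change from starting point to saddle point. On this step a correction of +1.4 kcal/mol links the electronic barrier, 2.5 kcal/mol, to the barrier with zero-point energy, 3.9 kcal/mol. 60 of this class's steps give a median correction of +1.3 kcal/mol; their middle four fifths span +0.7 kcal/mol to +1.8 kcal/mol; the step told here lies inside that range. Adding 1.3 kcal/mol to the electronic barrier of each of these steps gave the one with zero-point energy to within 0.6 kcal/mol in at least four cases in five: the margin to keep. Checked on this step itself: 3.8 kcal/mol from the rule, 3.9 kcal/mol from the calculation, a distance of 0.1 kcal/mol, inside the margin.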